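The two reactants are `CC(=O)[N-:6][N+:8](C)=[CH2:2]` and `COC[C:3]#[CH:9]`. In the first, the methylene carbon C2 is doubly bonded to the positively charged N8, which bears a methyl group. The neighbouring N6 bears the negative formal charge and an acetyl group. In the second, C9 is the unsubstituted end of the triple bond, and C3 bears a methoxymethyl group. The product `COC[C:3]1=[CH:9][CH2:2][N:8](C)[N:6]1C(C)=O` holds a five-membered ring. On the way to it C2-C9 forms and N6-C3 forms, C2-N8 drops to a single bond, and what was the triple bond is drawn as a double bond inside the ring.

How high should the climb be? The forecaster reasoned that the acetyl group spreads out the charge on nitrogen and would make this dipole less reactive than an unsubstituted one. It reasoned that the alkyne has no acceptor group to help it, so the barrier should lie in the middle of the range for cycloadditions of this sort. For the reaction energy, the forecaster argued that two pi bonds are traded for two sigma bonds, that the ring should be almost unstrained, and that the charge separation of the dipole would be relieved. A strongly negative reaction energy was expected.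

A convention is needed at this point: energies are given in electronic energy at ωB97M-V/def2-TZVP//B3LYP-D3(BJ)/def2-SVP in the gas phase, unless something else is named, and a barrier is counted from the separated molecules. For the saddle point the calculation gives a barrier in electronic energy above the separated molecules at ωB97M-V/def2-TZVP//B3LYP-D3(BJ)/def2-SVP in the gas phase that comes to 11.8 kcal/mol. The blind forecast of 19.0 kcal/mol for the barrier in electronic energy above the separated molecules at ωB97M-V/def2-TZVP//B3LYP-D3(BJ)/def2-SVP in the gas phase was 7.2 kcal/mol too high. Across the whole step there is a reaction energy in electronic energy between the separate, relaxed molecules of the two sides at ωB97M-V/def2-TZVP//B3LYP-D3(BJ)/def2-SVP in the gas phase that comes to -65.1 kcal/mol. On this second quantity, the blind forecast of -46.0 kcal/mol for the reaction energy in electronic energy between the separate, relaxed molecules of the two sides at ωB97M-V/def2-TZVP//B3LYP-D3(BJ)/def2-SVP in the gas phase was 19.1 kcal/mol too high.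

The same saddle point can be quoted in other kinds of energy. With the vibrational ground level included, going from electronic energy to electronic energy with zero-point energy at B3LYP-D3(BJ)/def2-SVP in the gas phase moves the barrier, counted from the separated molecules, by 1.0 kcal/mol, which counts as about the same. With thermal terms, the result is a barrier in enthalpy above the separated molecules at ωB97M-V/def2-TZVP//B3LYP-D3(BJ)/def2-SVP in the gas phase that comes to 12.4 kcal/mol. The next kind of energy changes the number visibly: going from electronic energy to free energy (harmonic, 1 atm) at B3LYP-D3(BJ)/def2-SVP in the gas phase raises the barrier, counted from the separated molecules, by 13.8 kcal/mol. This leaves a barrier in free energy (harmonic, 1 atm) above the separated molecules at ωB97M-V/def2-TZVP//B3LYP-D3(BJ)/def2-SVP in the gas phase that comes to 25.7 kcal/mol. When the low modes are treated after Grimme, the optimised structures yield a barrier in free energy (low modes after Grimme, 1 atm) above the separated molecules at ωB97M-V/def2-TZVP//B3LYP-D3(BJ)/def2-SVP in the gas phase that comes to 26.1 kcal/mol. The last choice is the standard state. For a dissolved species the standard state of a free energy is a fixed molar concentration of each species, in place of the fixed pressure used for a gas. With the harmonic treatment and that standard state, the saddle point has a barrier in free energy (harmonic, 1 M) above the separated molecules at ωB97M-V/def2-TZVP//B3LYP-D3(BJ)/def2-SVP in the gas phase that comes to 23.8 kcal/mol.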